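`C[C:1]1=[C:3](F)[CH2:2][S:6](=O)(=O)[CH2:7]1>>C[C:1]([C:3](F)=[CH2:2])=[CH2:7].O=[S:6]=O`

`C[C:1]1=[C:3](c2ccc(C(F)(F)F)cc2)[CH2:2][S:6](=O)(=O)[CH2:7]1>>C[C:1]([C:3](c1ccc(C(F)(F)F)cc1)=[CH2:2])=[CH2:7].O=[S:6]=O`

The two reactions drawn here belong to one class: read from left to right, each is a cheletropic loss of sulfur dioxide from a 3-sulfolene to a diene.

In the fluoro member and the 4-(trifluoromethyl)phenyl member alike, the reactant is a five-membered ring of C1, C3, C2, S6 and C7. S6 carries two oxygen atoms, each drawn with a double bond, and stands between the methylene carbons C2 and C7. The ring's double bond joins C1 and C3, and C1 carries a methyl group in both members. The two bonds that break are C2-S6 and C7-S6, and the drawing shows no new bond between atoms that were unconnected. In the same step, C3-C1 drops to a single bond, C2-C3 rises to a double bond, and C1-C7 rises to a double bond. S6 leaves with its two oxygen atoms as sulfur dioxide. The four carbons C2, C3, C1 and C7 remain as an open chain, the diene, with methylene ends at C2 and C7.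

The one group that is changed sits on C3. In the fluoro member, C3 carries a fluorine atom; in the 4-(trifluoromethyl)phenyl member, it carries a benzene ring bonded through one ring carbon, with a trifluoromethyl group on the ring carbon opposite. C3 keeps all its neighbours through the reaction and stands next to C2, one of the two carbons that part from S6.

The zero of both barriers is the reactant at its lowest located minimum; the energies at both levels rest on the geometries optimised at B3LYP-D3(BJ)/def2-SVP; electronic energy and the gas phase apply to every barrier here; two barriers that lie 1.0 kcal/mol or less apart count as too close to call.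

At B3LYP/def2-SVP the calculation gives 19.9 kcal/mol for the fluoro member and 21.3 kcal/mol for the 4-(trifluoromethyl)phenyl member, a gap of 1.4 kcal/mol with the fluoro member as the lower.

For the fluoro member the barrier at B3LYP-D3(BJ)/def2-SVP is 20.0 kcal/mol, for the 4-(trifluoromethyl)phenyl member it is 20.3 kcal/mol; with 0.3 kcal/mol between the two, the barriers are too close to call.

Going from B3LYP/def2-SVP to B3LYP-D3(BJ)/def2-SVP, the barrier of the fluoro member moves by +0.1 kcal/mol, that of the 4-(trifluoromethyl)phenyl member by -1.0 kcal/mol; the 4-(trifluoromethyl)phenyl member's barrier less the fluoro member's makes a gap of +1.4 kcal/mol before the change and of +0.3 kcal/mol after, a move of 1.1 kcal/mol.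

Across 397 counted pairs of 293 reactions in this class, a single barrier moves by a median of 0.7 kcal/mol, the gap of a pair by a median of 0.5 kcal/mol, signs left aside; eight of ten gaps stay within 1.1 kcal/mol; where the gap is called at B3LYP/def2-SVP, in 246 pairs, the order holds at B3LYP-D3(BJ)/def2-SVP in 192, turns in none and is too close to call in 54; this pair is among those counted.

When a further pair of the class is taken up, the gap at B3LYP/def2-SVP carries over to B3LYP-D3(BJ)/def2-SVP as it is, within 1.1 kcal/mol in eight cases of ten; the barriers themselves move somewhat further: 0.7 kcal/mol in the median against 0.5 kcal/mol, less than twice as far; none of these numbers says how accurate either level is.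

Here the gap moves by 1.1 kcal/mol, which is within the allowance of 1.1 kcal/mol; the order of the two is called at B3LYP/def2-SVP and too close to call at B3LYP-D3(BJ)/def2-SVP.

How often such an estimate holds was counted on some computed cases of the class; for further cases it may hold less often.

On the same geometries the more reliable ωB97M-V/def2-TZVP gives barriers of 33.9 kcal/mol for the fluoro member and 35.0 kcal/mol for the 4-(trifluoromethyl)phenyl member.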